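Student: What happens, bond by bond, when this ring with a propyl group meets the alkyne?

Tutor: We can take it slowly, one part of the drawing at a time. In `CCC[c:7]1[n:3][n:2][cH:4][n:1][n:6]1` the ring carbon C7 carries the propyl group, and C4, opposite it in the ring, carries a hydrogen. The six-membered ring holds four nitrogens and two carbons. Each of the two carbons has two nitrogens as ring neighbours: N3 and N6 sit next to C7, N2 and N1 sit next to C4. In `[CH:8]#[CH:10]` the carbons C8 and C10 each hold one hydrogen and are joined by a triple bond.

The whole step as drawn is `CCC[c:7]1[n:3][n:2][cH:4][n:1][n:6]1.[CH:8]#[CH:10]>>CCC[C@:7]12[N:3]=[N:2][C@H:4]([N:1]=[N:6]1)[CH:10]=[CH:8]2`. As drawn, from left to right, this step is a Diels-Alder reaction of an azine with an alkyne.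

Read the right-hand side with care. Two bonds form, C7-C8 and C4-C10, so C7 and C4 end up linked by three bridges of two atoms each. C7 now has four neighbours: the propyl group, N3, N6 and C8. C4 has its hydrogen, N2, N1 and C10. In the drawing, N3-N2 and N6-N1 each rise to a double bond, while C7-N3, C7-N6, N2-C4 and N1-C4 each drop to a single bond. C8-C10 is drawn triple on the left and double on the right.

The drawing leaves open how high the path climbs and where along it the transition state lies. So let us walk along the path from the reactant end. Here the level is B3LYP-D3(BJ)/def2-SVP in the gas phase, energies are told in electronic energy and a barrier is measured from the complex of the two partners, save where something else is named. The bond orders are of Wiberg's kind, in the IAO basis.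

Look at the atoms C7 and C8, and at C4 and C10: the point at 1% of the stretch of the path in which the bonds change has an electronic energy at B3LYP-D3(BJ)/def2-SVP in the gas phase of 8.2 kcal/mol above the complex of the two partners, with 2.61 Å for C7-C8 (bond order 0.05), 2.63 Å for C4-C10 (0.05).

Where does the transition state lie? The transition state is reached at 43% of the stretch of the path in which the bonds change.

How high does it stand? The climb comes out as a barrier of 18.5 kcal/mol above the complex of the two partners, in electronic energy at B3LYP-D3(BJ)/def2-SVP in the gas phase. Beside it stands a barrier of 21.6 kcal/mol above the complex of the two partners, in electronic energy at ωB97M-V/def2-TZVP//B3LYP-D3(BJ)/def2-SVP in the gas phase.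

How far have the two forming bonds come at the transition state? The two forming bonds have made 31% of their change in bond order at the transition state, on average: by that measure (under 40% early, over 60% late) it is early; where it lies on the way, in per cent of the stretch, is another measure.

The path has a single stage.

Now return to the atoms C7 and C8, and C4 and C10: the point at 97% of the stretch of the path in which the bonds change has an electronic energy at B3LYP-D3(BJ)/def2-SVP in the gas phase of 30.5 kcal/mol below the complex of the two partners, with 1.61 Å for C7-C8 (bond order 0.95), 1.56 Å for C4-C10 (0.98). From the point at 97% of that stretch the energy has 5.8 kcal/mol yet to fall to the minimum at the product end of the path. The calculation finds a reaction energy that comes to -36.3 kcal/mol between the minima at the two ends of the path, in electronic energy at B3LYP-D3(BJ)/def2-SVP in the gas phase.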